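The step starts from a single molecule, and the reaction as drawn is `F[B-:4](F)([CH2:5][CH:9]=[CH2:8])[N+:2](CC1CC1)=[CH2:7]>>F[B:4](F)[N:2](CC1CC1)[CH2:7][CH2:8][CH:9]=[CH2:5]`. At the reactant end of the path, B4 carries two fluorine atoms, the allyl group through its methylene end C5, and N2. N2 in turn carries a cyclopropylmethyl group and is doubly bonded to the methylene carbon C7. The formal charges sit on these two neighbours: minus on B4, plus on N2. Within the allyl group, C5 is singly bonded to C9, and C9 is doubly bonded to the terminal carbon C8.

As drawn, from left to right, this step is a transfer of the allyl group from boron to the imine carbon within the adduct of an allylborane with an imine, over a ring of six, giving an aminoborane.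

Reading the two sides against each other, C8-C7 forms and C5-B4 breaks. C9-C5 rises to a double bond, C8-C9 drops to a single bond, and N2-C7 drops to a single bond. The atoms involved run round from B4 through C5, C9, C8, C7 and N2 back to B4, six atoms. On the right-hand side as drawn, the allyl group is joined to C7 through C8, and C5 has become a terminal methylene carbon. On this side B4 carries its two fluorine atoms and N2, and neither B4 nor N2 bears a formal charge. The cyclopropylmethyl group stays on N2.

For the numbers that come now, here the level is B3LYP-D3(BJ)/def2-SVP in the gas phase, energies are told in electronic energy and a barrier is measured from the minimum at the reactant end of the path, save where something else is named. Alongside that, bond orders are Wiberg bond orders in the IAO basis. Where does the transition state lie? The transition state is reached at 40% of the stretch of the path in which the bonds change. The atoms to look at now are C8 and C7, which have to bond, and C5 and B4, which have to part. 40% of the way along the stretch of the path in which the bonds change, the electronic energy at B3LYP-D3(BJ)/def2-SVP in the gas phase lies 5.6 kcal/mol above the minimum at the reactant end of the path; C8-C7 measures 2.09 Å (bond order 0.44), C5-B4 measures 1.82 Å (0.58).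

How high is the barrier? The calculation finds a barrier that comes to 5.6 kcal/mol above the minimum at the reactant end of the path, in electronic energy at B3LYP-D3(BJ)/def2-SVP in the gas phase. Beside it stands a barrier that comes to 8.6 kcal/mol above the minimum at the reactant end of the path, in electronic energy at ωB97M-V/def2-TZVP//B3LYP-D3(BJ)/def2-SVP in the gas phase.

How far have the two bonds that form and break come at the transition state? At the transition state the two forming and breaking bonds stand, on average, at 37% of their change in bond order; under 40% counts as early and over 60% as late, so it is early; the per cent of the stretch measures something else, the place on the way. Along the path the bonds change in one stage.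

Then the same two pairs of atoms again, C8 with C7 and C5 with B4. 97% of the way along the stretch of the path in which the bonds change, the electronic energy at B3LYP-D3(BJ)/def2-SVP in the gas phase lies 17.3 kcal/mol below the minimum at the reactant end of the path; C8-C7 measures 1.56 Å (bond order 0.96), C5-B4 measures 2.52 Å (0.08).

The path goes on beyond the point at 97% of that stretch: the energy there is still 5.9 kcal/mol above the minimum at the product end of the path. For the step as drawn, the calculation puts a reaction energy of -23.2 kcal/mol between the minima at the two ends of the path, in electronic energy at B3LYP-D3(BJ)/def2-SVP in the gas phase.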